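`N#C/[CH:1]=[CH:6]\[CH2:2][O:3][C:7](C(F)(F)F)=[NH:5]`

I begin with the groups. A cyano group sits on C1. A trifluoromethyl group sits on C7, which also carries O3 and N5. C6 stands between C1 and C2, and C2 is tied to O3. Here is the step as drawn: `N#C/[CH:1]=[CH:6]\[CH2:2][O:3][C:7](C(F)(F)F)=[NH:5]>>N#C[C@H:1]([CH:6]=[CH2:2])[NH:5][C:7](C(F)(F)F)=[O:3]`. N5-C1 forms and O3-C2 breaks. C7-O3 rises to a double bond and N5-C7 drops to a single bond. C2-C6 rises to a double bond and C6-C1 drops to a single bond.

The step drawn here, read from left to right, is a [3,3]-sigmatropic rearrangement of an allylic imidate to an amide (the Overman type).

Now I ask what one would expect from these structures. The forecaster reasoned that no ion pair would survive, and it concluded that the path would run in one stage. The forecaster expected the trifluoromethyl group to favour the amide form strongly. It argued, mistakenly, that the cyano group would ease attack by N5 on C1; that group makes the far alkene carbon, C6, the electrophilic one. It expected the conjugation of the cyano group with the alkene to be lost, which would partly offset the gain. The forecaster judged that the step would need real heating, and it guessed a barrier on that ground. The forecaster thought that O3-C2 would be weak and polarized. It expected O3-C2 to stretch before N5-C1 had formed much. It reasoned from the mistaken rule that a strongly exergonic step would have a transition state roughly midway between reactant and product (Hammond's postulate points to an early one), and it concluded that this would be central.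

From here on I go by the calculation. What follows is electronic energy at B3LYP-D3(BJ)/def2-SVP in the gas phase, with each barrier counted from the minimum at the reactant end of the path, wherever nothing else is named. Bond orders are Wiberg bond orders in the IAO basis.

How many stages does the path have? The blind forecast that the path would run in one stage holds: the path has a single stage. At the saddle point the reacting atoms form a ring of six atoms, in a chair.

Where does the transition state lie? The transition state lies at 46% of the stretch of the path in which the bonds change. I look there at N5-C1 and O3-C2. 46% into the stretch of the path in which the bonds change, the electronic energy at B3LYP-D3(BJ)/def2-SVP in the gas phase stands at 36.0 kcal/mol above the minimum at the reactant end of the path; N5-C1 is 2.17 Å long (bond order 0.32), O3-C2 is 2.01 Å long (0.35).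

How high is the climb? The calculation gives a barrier that comes to 41.7 kcal/mol above the minimum at the reactant end of the path, in electronic energy at ωB97M-V/def2-TZVP//B3LYP-D3(BJ)/def2-SVP in the gas phase. I set beside it a barrier that comes to 36.0 kcal/mol above the minimum at the reactant end of the path, in electronic energy at B3LYP-D3(BJ)/def2-SVP in the gas phase. The blind forecast of 27.0 kcal/mol for the barrier in electronic energy above the minimum at the reactant end of the path at B3LYP-D3(BJ)/def2-SVP in the gas phase was 9.0 kcal/mol too low.

As for the character of the saddle point, the blind forecast that the transition state would be central holds: at the transition state the two forming and breaking bonds stand, on average, at 47% of their change in bond order; under 40% counts as early and over 60% as late, so it is central; the per cent of the stretch measures something else, the place on the way.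

Do N5-C1 and O3-C2 change together or one after the other? O3-C2 is half changed at 38% of the stretch of the path in which the bonds change, and N5-C1 is half changed at 59% of that stretch. O3-C2 is further along than N5-C1 at the transition state. The blind forecast that O3-C2 would change before N5-C1 along the path has the numbers leaning in its favour: they put O3-C2 ahead, though not by enough on every measure for a firm call.

Now I look again at N5-C1 and O3-C2. 100% into the stretch of the path in which the bonds change, the electronic energy at B3LYP-D3(BJ)/def2-SVP in the gas phase stands at 12.3 kcal/mol above the minimum at the reactant end of the path; N5-C1 is 1.56 Å long (bond order 0.89), O3-C2 is 2.44 Å long (0.03). From the point at 100% of that stretch the energy has 25.1 kcal/mol yet to fall to the minimum at the product end of the path. The step has a reaction energy that comes to -12.8 kcal/mol between the minima at the two ends of the path, in electronic energy at B3LYP-D3(BJ)/def2-SVP in the gas phase.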